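Notes to self on the propane insertion step. The forecaster thought, on seeing the structures, of a dipole inserting into an alkane carbon-hydrogen bond through a cyclic arrangement. The forecaster reasoned that no conjugating group was there to ease the cleavage of that saturated bond. It reasoned that the hydroxyl group on the terminal nitrogen would leave the dipole a stabilized and less reactive nucleophile. The forecaster argued that the two methyl groups on the attacked carbon would give some help to the charge building up there, but it expected the cost of the climb to stay large all the same.

For the geometry, the forecaster pictured the migrating hydrogen roughly midway between the carbon it leaves and the nitrogen it goes to. It expected the carbon-carbon contact to be still long at the saddle point, because the heavy atoms should trail the hydrogen transfer. On the position of the saddle point the forecaster reasoned that a strongly energy-releasing reaction and a substantially stretched alkane bond would pull in opposite directions, so that the transition state should be central.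

Now the structures themselves, to keep the labels straight. The full step is `C[CH2:2]C.C=[C-:7]/[NH+:4]=[N:1]\O>>C=[C:7]([NH:4][NH:1]O)[CH:2](C)C`. To fix the names, partner A is `C=[C-:7]/[NH+:4]=[N:1]\O`, which bears N1, N4 and C7, and partner B is `C[CH2:2]C`, which bears C2 and H2. In the drawing C7 carries the formal negative charge and N4 the formal positive charge, and N1 bears the hydroxyl group. C2 is the middle carbon of the three-carbon chain and carries two methyl groups. Three bonds change as drawn. C2-C7 forms. N1-H2 forms. C2-H2 breaks. The product is `C=[C:7]([NH:4][NH:1]O)[CH:2](C)C`, with the isopropyl group on C7 and the former H2 on N1. The reacting atoms C2, H2, N1, N4 and C7 make up a ring of five atoms at the transition state.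

What does the saddle point look like? The calculation gives C2-C7 at 2.31 Å and N1-H2 at 1.39 Å and C2-H2 at 1.30 Å at the transition state. For reference, the intact alkane bond starts from a C2-H2 distance of 1.10 Å at the reactant end of the path. The finished bonds show a C2-C7 distance of 1.52 Å at the product end of the path and an N1-H2 distance of 1.02 Å. The calculation also finds that along the path the bonds change in one stage.

Which motion carries the system over the top? The transition state has a single imaginary frequency of 1242i cm-1. Within that mode, of the stretching of the three forming and breaking bonds in the imaginary mode, N1-H2 makes up 51%, and of the stretching of the three forming and breaking bonds in the imaginary mode, C2-H2 makes up 48%. For the carbon-carbon contact, of the stretching of the three forming and breaking bonds in the imaginary mode, C2-C7 makes up 1%.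

How far have the bonds changed at that point? A convention to note: bond orders are Wiberg bond orders in the IAO basis and charges are IAO charges, at B3LYP-D3(BJ)/def2-SVP. The calculation gives a bond order of 0.32 for C2-C7 at the transition state, a bond order of 0.38 for N1-H2 and a bond order of 0.53 for C2-H2. As an overall figure, on average the three forming and breaking bonds stand at 39% of their change in bond order. The nitrogen-nitrogen link, drawn double in partner A, shows a bond order of 1.11 for N1-N4.

Now the energies, with the convention for them: unless something else is named, an energy here is an electronic energy at ωB97M-V/def2-TZVP on geometries from B3LYP-D3(BJ)/def2-SVP in the gas phase, and a barrier is counted from the complex of the two partners. According to the calculation, on this one geometry the barrier in electronic energy above the complex of the two partners in the gas phase comes to 38.8 kcal/mol at B3LYP-D3(BJ)/def2-SVP, 37.7 kcal/mol at M06-2X/def2-TZVP and 37.1 kcal/mol at ωB97M-V/def2-TZVP. The end of the path lies at a reaction energy of -56.0 kcal/mol in electronic energy between the minima at the two ends of the path at ωB97M-V/def2-TZVP//B3LYP-D3(BJ)/def2-SVP in the gas phase.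

Where does the cost of reaching the saddle point sit? The calculation gives 32.6 kcal/mol of electronic energy to distort partner A into its transition-state shape at B3LYP-D3(BJ)/def2-SVP in the gas phase. For the alkane it gives 22.9 kcal/mol of electronic energy to distort partner B into its transition-state shape at B3LYP-D3(BJ)/def2-SVP in the gas phase. Against these stands an electronic interaction energy of -21.6 kcal/mol between the two distorted partners at the transition state at B3LYP-D3(BJ)/def2-SVP in the gas phase.

A note on the frontier orbitals for later: the gap from the HOMO of partner A to the LUMO of partner B at B3LYP-D3(BJ)/def2-SVP, 6.8 eV, is smaller than the gap from the HOMO of partner B to the LUMO of partner A at B3LYP-D3(BJ)/def2-SVP, 7.7 eV.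

Item by item, then. On the height of the climb: the blind forecast of 36.0 kcal/mol for the barrier in electronic energy above the complex of the two partners at ωB97M-V/def2-TZVP//B3LYP-D3(BJ)/def2-SVP in the gas phase came out 1.1 kcal/mol too low, which counts as a hit. On the carbon-carbon contact: the blind forecast of 2.20 Å for C2-C7 at the transition state came out 0.11 Å too short, which counts as a hit. On the bond from nitrogen to the migrating hydrogen: the forecast of 1.35 Å for N1-H2 came out 0.04 Å too short, which counts as a hit. On where the saddle point sits along the path: the blind forecast that the transition state would be central does not hold: this is an early transition state.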